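Start with the groups at the reacting atoms of `CO[c:3]1c(=O)o[cH:4][cH:1][cH:6]1.c1csc([C:2]#[CH:9])c1>>CO[C@@:3]12C(=O)O[C@@H:4]([CH:1]=[CH:6]1)[CH:9]=[C:2]2c1cccs1`. As drawn, from left to right, this step is a Diels-Alder reaction of a 2-pyrone with an alkyne. Which groups do you find at the reacting carbons of the pyrone? C3 carries a methoxy group and is bonded to the carbonyl carbon of the ring, while C4 carries one hydrogen and is bonded to the ring oxygen. And the other molecule, what sits on its triple bond? C2 carries a thiophene ring, joined through the ring carbon next to sulfur, and C9 carries one hydrogen. The pyrone is a ring of six atoms, five carbons and one oxygen, and you see C3-C6 and C1-C4 as its two carbon-carbon double bonds in the ring. Which new bonds must you draw? Two bonds form: C3-C2 links the carbon with the methoxy group to the carbon with the thiophene ring, and C4-C9 links two carbons that each carry one hydrogen. What becomes of the multiple bonds? C3-C6 drops to a single bond, C1-C4 drops to a single bond, and C6-C1 rises to a double bond. The triple bond C2-C9 becomes a double bond. In the product, C3 and C4 are bridgeheads joined by three bridges of two atoms each: C6 and C1, C2 and C9, and the carbonyl carbon and the ring oxygen. No structure was relaxed in a solvent model: each such model acts on the gas-phase geometries as they are; barriers are told in electronic energy, at B3LYP-D3(BJ)/def2-SVP; barriers are heights above the separated molecules. From the gas phase to a conductor-like polarizable continuum model of toluene this step's barrier goes from 11.7 kcal/mol to 12.6 kcal/mol: the change of medium shifts the barrier by +0.9 kcal/mol. Looking at all 389 counted steps of this class, this change of medium moves the barrier by +0.7 kcal/mol in the median; +0.3 kcal/mol to +1.2 kcal/mol covers eight of ten steps; this step, itself counted, lies within that span. For a further step that belongs to this class, the estimate of the barrier in the conductor-like model of toluene is the value in the gas phase plus 0.7 kcal/mol, in most cases within 0.5 kcal/mol, the farthest that the span runs from its median; such a margin leaves the continuum model's own error aside; the margin of this class is larger than half of its median shift (0.5 kcal/mol against 0.7 kcal/mol): in eight of ten counted steps the barrier shifts the same way, by +0.3 kcal/mol at one end and +1.2 kcal/mol at the other. Carried out on this step, the rule gives 11.7 kcal/mol plus 0.7 kcal/mol, that is 12.4 kcal/mol, while the conductor-like model of toluene gives 12.6 kcal/mol; the gap, 0.2 kcal/mol, lies inside the margin; with nothing added the gap would be 0.9 kcal/mol.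

How often such an estimate holds was counted on some computed cases of the class; for further cases it may hold less often.

With the geometries unchanged, a better level, ωB97M-V/def2-TZVP, gives this step a gas-phase barrier of 20.3 kcal/mol.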